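`c1ccc(O[C:4](=[CH2:7])[CH2:8][O:9][C:1]#[N:6])cc1>>c1ccc(O[C:4]([CH2:7][N:6]=[C:1]=[O:9])=[CH2:8])cc1`

`C[Si](C)(C)[C:4](=[CH2:7])[CH2:8][O:9][C:1]#[N:6]>>C[Si](C)(C)[C:4]([CH2:7][N:6]=[C:1]=[O:9])=[CH2:8]`

Read from left to right, both reactions drawn here are of one class: each is a [3,3]-sigmatropic rearrangement of an allylic cyanate or thiocyanate to an isocyanate or isothiocyanate.

The single change between the two structures is the group on C4: the phenoxy member carries a phenoxy group there, bound through its oxygen, and the trimethylsilyl member carries a trimethylsilyl group, bound through silicon. The rest of the two reactants is identical. Each is an allylic cyanate: C4 is double-bonded to the methylene carbon C7 and singly bonded to the methylene carbon C8, and C8 bears the cyanate group, in which O9 is joined to C1 and C1 is triple-bonded to N6. In both members the new bond N6-C7 forms and O9-C8 breaks. Along the chain of reacting atoms, C1-O9 rises to a double bond, N6-C1 drops to a double bond, C8-C4 rises to a double bond, and C4-C7 drops to a single bond. The varied group stands on C4, which neither gains nor loses a neighbour; C4 lies next to C7, which gains a bond, and next to C8, which loses one. Each product is an allylic isocyanate: N6 is bound to C7, C1 is double-bonded to both N6 and O9, and the group on C4 remains on a carbon double-bonded to C8.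

At 1.0 kcal/mol or less a gap counts as too close to call; both members' barriers are counted from the reactant at its lowest located minimum; no structure is optimised anew for the other kind of energy: geometries and harmonic frequencies are those of B3LYP-D3(BJ)/def2-SVP; the level B3LYP-D3(BJ)/def2-SVP and the gas phase apply to every barrier here; the free energies are for 298.15 K, each molecule taken as an ideal gas at 1 atm.

In electronic energy, the phenoxy member has a barrier of 18.3 kcal/mol and the trimethylsilyl member one of 15.2 kcal/mol: the trimethylsilyl member has the lower barrier, by 3.1 kcal/mol.

In free energy the barrier is 17.7 kcal/mol for the phenoxy member and 15.0 kcal/mol for the trimethylsilyl member, a gap of 2.7 kcal/mol with the trimethylsilyl member as the lower.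

Going from electronic energy to free energy, the barrier of the phenoxy member moves by -0.6 kcal/mol, that of the trimethylsilyl member by -0.2 kcal/mol: the gap (the trimethylsilyl member's barrier less the phenoxy member's) goes from -3.1 kcal/mol to -2.7 kcal/mol and so moves by 0.4 kcal/mol.

Across 206 counted pairs of 148 reactions in this class, a single barrier moves by a median of 0.6 kcal/mol, the gap of a pair by a median of 0.4 kcal/mol, signs left aside; eight of ten gaps stay within 1.1 kcal/mol; 141 of the pairs have a gap that is called in electronic energy: in free energy the order is kept in 125 of these, turned round in none and too close to call in 16; this pair is among those counted.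

When a further pair of the class is taken up, the gap in free energy is estimated as the gap in electronic energy, plus or minus 1.1 kcal/mol in eight cases of ten; the barriers themselves move somewhat further: 0.6 kcal/mol in the median against 0.4 kcal/mol, less than twice as far; none of these numbers says how accurate the harmonic treatment is.

Worked on this pair: a move of 0.4 kcal/mol, within the allowance of 1.1 kcal/mol; and the order stands: the lower barrier is the trimethylsilyl member's in electronic energy and in free energy.

How often such an estimate holds was counted on some computed cases of the class; for further cases it may hold less often.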